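I start at the reactant end, with every bond still as drawn. The molecule is `[H]/N=[CH:8]/[N+:1](=[O:9])[C:6]([O-:5])=[CH2:3]`. I read it atom by atom. N1 carries a formal positive charge. It is bonded to three neighbours: the imine carbon C8, the oxygen O9 through a double bond, and the carbon C6. C6 holds the oxygen O5, which carries the formal negative charge, and it is double-bonded to the methylene end C3. C8 carries one hydrogen and is double-bonded to the imine nitrogen.

Now the product, `[H]/N=[CH:8]/[O:5][C:6](=[CH2:3])[N:1]=[O:9]`. I compare the two drawings. C8 has left N1 and sits on O5. The C8-O5 bond forms. The C8-N1 bond breaks. The formal charges are gone on both atoms. N1 keeps C6 and keeps O9. The imine group moves as a whole from one atom to its neighbour's neighbour, across C6.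

That leaves me with questions. How does C8 stand between N1 and O5 along the way? Where on the path does the transition state lie? Is there one stage or are there several? How high is the climb?

I need conventions before any number. For energies, what follows is electronic energy at B3LYP-D3(BJ)/def2-SVP in the gas phase wherever nothing else is named, with each barrier counted from the minimum at the reactant end of the path. For the bonds, charges are IAO charges and bond orders are Wiberg bond orders in the IAO basis.

I walk the path now. What I watch is C8 and its two partners, the old one N1 and the new one O5. The calculation finds that at 25% of the stretch of the path in which the bonds change the electronic energy at B3LYP-D3(BJ)/def2-SVP in the gas phase is 14.6 kcal/mol above the minimum at the reactant end of the path, with C8-O5 at 2.11 Å (bond order 0.15), C8-N1 at 1.61 Å (0.76).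

I move on along the path. The same two distances are the thing to look at, and the energy beside them. Where is the top? On this path, the transition state lies at 44% of the stretch of the path in which the bonds change. I commit to that and step beyond it. I look again at C8 between its two partners. Here, at 50% of the stretch of the path in which the bonds change the electronic energy at B3LYP-D3(BJ)/def2-SVP in the gas phase is 23.1 kcal/mol above the minimum at the reactant end of the path, with C8-O5 at 1.75 Å (bond order 0.54), C8-N1 at 1.89 Å (0.39).

How do the two bonds pace themselves? For the new bond, C8-O5 reaches half of its change at 49% of the stretch of the path in which the bonds change. For the old bond, C8-N1 reaches half of its change at 44% of that stretch.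

How many stages, then? In the computed profile, the path has a single stage. And the place of the saddle point among the bond changes? Judged by how far the bond changes have come, the transition state is central.

The last question is the height of the climb. The path's own answer is a barrier in electronic energy above the minimum at the reactant end of the path at B3LYP-D3(BJ)/def2-SVP in the gas phase that comes to 24.3 kcal/mol. On the same geometries, the second treatment yields a barrier in electronic energy above the minimum at the reactant end of the path at ωB97M-V/def2-TZVP//B3LYP-D3(BJ)/def2-SVP in the gas phase that comes to 19.3 kcal/mol.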